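Which groups sit on the reacting atoms in `COC(=O)[c:8]1[n:4][n:3][cH:11][n:9][n:1]1.C1CC1[C:5]#[CH:6]>>COC(=O)[C@:8]12[N:4]=[N:3][C@H:11]([N:9]=[N:1]1)[C:5](C1CC1)=[CH:6]2`? On the azine, C8 carries the methyl ester group and C11 carries a hydrogen. On the alkyne, C5 carries the cyclopropyl group and C6 carries a hydrogen. The step drawn here, read from left to right, is a Diels-Alder reaction of an azine with an alkyne.

What exactly is the azine? You are looking at a six-membered ring of four nitrogens and two carbons, running C8, N4, N3, C11, N9, N1. Each ring carbon has two nitrogen neighbours: N1 and N4 on C8, N3 and N9 on C11. And the partner? It is a terminal alkyne, with its triple bond between C5 and C6.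

Now, which bonds change? Two bonds form: C8-C6 and C11-C5. The C6-C5 triple bond drops to a double bond. In the azine, C8-N1, C8-N4, N9-C11 and N3-C11 each drop to a single bond, while N1-N9 and N4-N3 each rise to a double bond.

What is new in the product? You now have a bicyclic cage in which three bridges of two atoms each link C8 and C11: N4-N3, N1-N9 and C6-C5. C8 and C11 are now saturated carbons, each with four single bonds, and C5 and C6 are alkene carbons.

In this class two molecules meet at the saddle point; its barriers here are measured from the separated molecules, at B3LYP-D3(BJ)/def2-SVP, gas phase, on that level's own geometries and harmonic frequencies. The energy that vibrations keep at absolute zero, the zero-point energy, differs between starting point and saddle point: that difference is added to the electronic barrier. On this step a correction of +0.8 kcal/mol links the electronic barrier, 9.2 kcal/mol, to the barrier with zero-point energy, 10.0 kcal/mol. Among 182 steps of this class the correction runs from +0.8 kcal/mol to +1.5 kcal/mol in four cases of five, with +1.1 kcal/mol as its median; the step told here lies at the lower end of that range. The class's lesson for a further step: electronic barrier plus 1.1 kcal/mol for the barrier with zero-point energy; a margin of 0.4 kcal/mol covered at least four in five counted steps. Checked on this step itself: 10.3 kcal/mol from the rule, 10.0 kcal/mol from the calculation, a distance of 0.3 kcal/mol, inside the margin.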